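The reaction `O[CH:5]=[O:4].O=[C:9]1NC[C:1]1=O>>O=[C:9]1NC[C:1](=O)[O:4][CH:5]1O` asks for the bonds C5-C9 and C1-O4 to be made and the bond C1-C9 to be broken. The bonds that change in this step: a carbon-carbon bond forms, a carbon-oxygen bond forms, a carbon-carbon bond breaks and a carbon-oxygen double bond becomes a single bond; the members of its class, steps that start from two molecules, drawn from a public data set and recomputed here, share this pattern. For the class it counts which bonds change and which of them share an atom, nothing else in the molecules; no member has more than 10 non-hydrogen atoms. The smaller molecule is formic acid, whose carbon C5 bears one hydrogen, a hydroxyl group and a double bond to O4. The other molecule is a four-membered lactam, its ring made up of C9, the nitrogen, a methylene carbon and C1. C9 is an amide carbonyl carbon bonded to the nitrogen, which carries one hydrogen. C1 is a ketone carbon bonded to the methylene carbon. The two carbonyl carbons are directly joined by C1-C9, and this is the ring bond that breaks. The two molecules hold nine non-hydrogen atoms between them. C5 is joined to C9 by the new bond C5-C9, O4 is joined to C1 by the new bond C1-O4, and C5-O4 drops to a single bond. At the saddle point, C1, C9, C5 and O4 make up a ring of four atoms. The product is a six-membered ring in which O4 and C5 stand between C1 and C9. C1 is now an ester carbonyl carbon bonded to O4, and C5 bears a hydrogen, the hydroxyl group, O4 and C9. Geometries from B3LYP-D3(BJ)/def2-SVP; on them electronic energies in the gas phase, barriers from the separated molecules. At B3LYP-D3(BJ)/def2-SVP this step's barrier is 43.1 kcal/mol, at ωB97M-V/def2-TZVP 47.0 kcal/mol: a move by +3.9 kcal/mol. Eight of ten of the 73 steps of its class computed alike show a move between +2.1 kcal/mol and +5.8 kcal/mol, with a median of +3.8 kcal/mol: this step lies inside that span. What carries over to a next step computed alike is the barrier at B3LYP-D3(BJ)/def2-SVP plus the class's median, with an allowance of 2.0 kcal/mol, as an estimate of the barrier at ωB97M-V/def2-TZVP: it held in eight of ten or more of these steps. Taken as it is, this step's barrier at B3LYP-D3(BJ)/def2-SVP misses the one at ωB97M-V/def2-TZVP by 3.9 kcal/mol; with the median added the sum reads 46.9 kcal/mol and misses by 0.1 kcal/mol: within the allowance. This step is one of the 73 steps counted.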